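`C[O:6][C:7]CC(F)F.C[SiH3:1]`

Study notes on one step, read off the drawing. C7 sits between two groups: the methoxy oxygen O6 on one side, and on the other a carbon chain, a methylene whose next neighbour is a carbon with two fluorines and one hydrogen. O6 carries a methyl group of its own. As drawn, C7 has just these two neighbours and no hydrogen. Si1 has a methyl group, two hydrogens that stay put, and H1. The reaction as drawn: `C[O:6][C:7]CC(F)F.C[SiH3:1]>>C[O:6][C@@H:7](CC(F)F)[SiH2:1]C`. The step drawn here, read from left to right, is an insertion of a singlet carbene into the Si-H bond of a hydrosilane.

Now the bookkeeping. C7-Si1 forms, C7-H1 forms and Si1-H1 breaks: two bonds form, one breaks. H1 starts on Si1 and ends on C7, and Si1 itself ends on C7 as well. C7 goes from two neighbours in the drawing to four: O6, the chain, Si1 and H1. The silicon has four neighbours on both sides of the arrow: its methyl group, its two other hydrogens, and C7 in place of H1. The product is drawn with a defined configuration at C7. The two fluorines sit on the carbon two bonds away from C7, and the drawing changes nothing there.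

Conventions next. Energies are given in electronic energy at B3LYP-D3(BJ)/def2-SVP in the gas phase, unless something else is named, and a barrier is counted from the complex of the two partners. For the bonds, by bond order is meant the Wiberg bond order in the IAO basis, by charge the IAO charge.

Three bonds to watch along the path: C7-Si1, C7-H1 and Si1-H1. At 50% of the stretch of the path in which the bonds change the electronic energy at B3LYP-D3(BJ)/def2-SVP in the gas phase is 3.5 kcal/mol above the complex of the two partners, with C7-Si1 at 2.29 Å (bond order 0.37), C7-H1 at 1.99 Å (0.17), Si1-H1 at 1.53 Å (0.75).

Where does the transition state lie? The transition state lies at 51% of the stretch of the path in which the bonds change. How high is the barrier there? The calculation finds a barrier of 3.6 kcal/mol in electronic energy above the complex of the two partners at B3LYP-D3(BJ)/def2-SVP in the gas phase. Right beside it stands a barrier of 4.9 kcal/mol in electronic energy above the complex of the two partners at ωB97M-V/def2-TZVP//B3LYP-D3(BJ)/def2-SVP in the gas phase.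

How far have the three bonds moved at that point, in bond order? The three forming and breaking bonds have made 27% of their change in bond order at the transition state, on average: by that measure (under 40% early, over 60% late) it is early; where it lies on the way, in per cent of the stretch, is another measure. The path runs in two stages through a single transition state, with no minimum between them.

Back to H1, then, and to C7-H1 and Si1-H1, the two bonds at that atom, with C7-Si1 alongside. At 73% of the stretch of the path in which the bonds change the electronic energy at B3LYP-D3(BJ)/def2-SVP in the gas phase is 0.1 kcal/mol above the complex of the two partners, with C7-Si1 at 2.06 Å (bond order 0.61), C7-H1 at 1.56 Å (0.48), Si1-H1 at 1.65 Å (0.42).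

At 73% of that stretch the path is not yet at its end: the energy there lies 63.5 kcal/mol above the minimum at the product end of the path. The step has a reaction energy in electronic energy between the minima at the two ends of the path at B3LYP-D3(BJ)/def2-SVP in the gas phase that comes to -63.4 kcal/mol.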